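We start at the reactant end of the path, before any bond has started to change. The reaction as drawn is `FC[CH:9]=[O+:8][BH3-:3]>>FC[CH2:9][O:8][BH2:3]`. As drawn, from left to right, this step is a hydride shift from boron to carbon in the Lewis adduct of a borane and a carbonyl compound. I read this the way I read any scheme, atom by atom, beginning with the left-hand structure, `FC[CH:9]=[O+:8][BH3-:3]`. This is one molecule, the adduct itself, with boron and the carbonyl oxygen already joined. B3 carries three hydrogens, H3 among them, and its fourth bond goes to O8. Nothing but hydrogen and that oxygen sits on this boron, and it is drawn with a formal negative charge. O8 carries the formal positive charge, with a single bond to B3 and a double bond to C9. C9 is the carbonyl carbon of the aldehyde part. It bears one hydrogen and a fluoromethyl group. The fluorine therefore sits on the carbon next to C9, two bonds away from the reacting carbon, and on none of the reacting atoms.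

Now the right-hand structure, `FC[CH2:9][O:8][BH2:3]`. H3 has left boron and sits on C9, which bears two hydrogens, the fluoromethyl group and O8. B3 keeps two hydrogens and its link to O8. No formal charges remain on the drawing, and the product is a neutral open chain running from fluorine through two carbons and oxygen to boron.

Bond by bond, three changes can be read straight off the scheme. H3-C9 forms. B3-H3 breaks. C9-O8 drops to a single bond. B3-O8 is drawn as a single bond on both sides of the arrow. The two other hydrogens on boron, the hydrogen already on C9 and the whole fluoromethyl group stay where they are drawn. One molecule goes in and one molecule comes out, with the boron and the oxygen joined throughout. The question for the path is how far H3-C9 and B3-H3 have come at the saddle point, and where this step stands among others of its class. Counted from the minimum at the reactant end of the path, the energies are electronic, at B3LYP-D3(BJ)/def2-SVP in the gas phase; how far a bond has come is measured by the share made of its change in Wiberg bond order from end to end of the path. The barrier comes to 14.1 kcal/mol, the reaction energy to -42.3 kcal/mol. The saddle point has H3-C9 at 2.09 Å (bond order 0.06) and B3-H3 at 1.24 Å (bond order 0.88). On the mean the two forming and breaking bonds have come 9% of their way at the saddle point; the 180 steps of its class computed alike show a median of 11%, eight of ten between 4% and 14%: this step lies inside that span. Cut in two at their median reaction energy, -37.6 kcal/mol, these steps part so: the more downhill half has its saddle points at a median of 12%, the other half at 9%: 3 points apart, the more downhill half the further along, but step by step the tie is weak (a correlation of -0.23 between reaction energy and progress; short of -0.50): in this class the two halves do not part clearly; this step is of the more downhill half. Three classes, computed alike and ordered by their median reaction energies, each with that median and, behind it, the median of how far the bonds have come at its saddle points: this step's own class, 180 steps: -37.6 kcal/mol, 11%; 54 steps of the kind a transfer of two hydrogens from an amine borane to an imine: -19.8 kcal/mol, 38%; 494 steps of the kind a retro-hetero-Diels-Alder loss of carbon dioxide from a 3,6-dihydro-2-pyranone to a diene: -0.4 kcal/mol, 53%. On a next step of this step's class allow for 7 points to either side of the class's median: eight of ten or more of its steps lie within that.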